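`CC(=O)[N-:8][N+:7](C)=[CH2:4].OC[C:1]#[CH:6]`

An acetyl group sits on N8 and a methyl group on N7, C4 is a methylene end with two hydrogens, and on the alkyne C1 bears a hydroxymethyl group while C6 bears one hydrogen: `CC(=O)[N-:8][N+:7](C)=[CH2:4].OC[C:1]#[CH:6]>>CC(=O)[N:8]1[N:7](C)[CH2:4][CH:6]=[C:1]1CO`. The step drawn here, read from left to right, is a 1,3-dipolar cycloaddition of an azomethine imine to an alkyne. The left side holds two molecules. One is the azomethine imine, with the atom sequence C4, N7, N8: N7 carries the formal positive charge and a double bond to C4, and N8 carries the formal negative charge. The other is a small alcohol in which the hydroxyl group stands on the carbon attached to C1, and C1 and C6 are joined by a triple bond. The right side holds one neutral molecule, built on a five-membered ring of N8, N7, C4, C6 and C1. Two bonds are new there: C4-C6 forms between the methylene carbon and the alkyne carbon that bears hydrogen, and N8-C1 forms between the acetyl-bearing nitrogen and the alkyne carbon that bears the hydroxymethyl group. The drawing has no bond that breaks outright. C4-N7 drops to a single bond, and C6-C1, triple on the left, is a double bond on the right. Both levels are run on one set of geometries, from B3LYP-D3(BJ)/def2-SVP; the energies are electronic, in the gas phase; reaction energies are differences between the separate, relaxed molecules of the two sides. From B3LYP-D3(BJ)/def2-SVP to ωB97M-V/def2-TZVP this step's reaction energy goes from -72.2 kcal/mol to -68.9 kcal/mol; the shift is +3.3 kcal/mol. For this class (137 counted steps), the same change of level shifts the reaction energy by +1.7 kcal/mol in the median, by +0.7 kcal/mol to +2.8 kcal/mol in eight of ten; this step is among those counted and lies over that span. For a further step in this class, add 1.7 kcal/mol to its reaction energy at B3LYP-D3(BJ)/def2-SVP to estimate the one at ωB97M-V/def2-TZVP, with a margin of 1.1 kcal/mol (how far the span above reaches from its median); what the margin covers is the shift's spread among the counted steps, not the error of either level. For this step the rule yields -72.2 kcal/mol plus 1.7 kcal/mol, that is -70.5 kcal/mol; at ωB97M-V/def2-TZVP the calculation gives -68.9 kcal/mol; the difference, 1.6 kcal/mol, is outside the margin.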